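`COC(=O)[N:2]=[N+:4]=[N-:6].CC(=O)OC[C:8]#[C:1]C`

The question: follow this azide and this alkyne along their path to the ring product, and state where the transition state lies and how high it stands.

The bonds change in a ring of five atoms, N2, N4 and N6 of the azide and C8 and C1 of the alkyne, in the reaction `COC(=O)[N:2]=[N+:4]=[N-:6].CC(=O)OC[C:8]#[C:1]C>>COC(=O)[n:2]1[n:4][n:6][c:8](COC(C)=O)[c:1]1C`. The step drawn here, read from left to right, is a 1,3-dipolar cycloaddition of an azide to an alkyne.

In the azide `COC(=O)[N:2]=[N+:4]=[N-:6]`, N2 carries the methyl ester group, N4 is the central nitrogen with the formal positive charge, and N6 is the terminal nitrogen with the formal negative charge. In the alkyne `C[C:1]#[C:8]COC(C)=O`, C8 and C1 are joined by the triple bond; C1 carries a methyl group, and C8 carries a methylene group that bears the acetoxy group. The product `COC(=O)[n:2]1[n:4][n:6][c:8](COC(C)=O)[c:1]1C` holds a five-membered ring of N2, N4, N6, C8 and C1. Two bonds form, N2-C1 and N6-C8. N2 keeps its ester group and C1 keeps its methyl group, so these two groups stand on neighbouring ring atoms, and the methylene group on C8 stands next to N6.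

Bond orders are Wiberg bond orders in the IAO basis and charges are IAO charges. The computed order goes down for N2-N4, N4-N6 and C1-C8. For what comes next, the setting, unless another is named: electronic energy, B3LYP-D3(BJ)/def2-SVP, the gas phase, with a barrier measured from the complex of the two partners.

The atom pairs to watch along the path are N2 with C1 and N6 with C8. 3% of the way along the stretch of the path in which the bonds change, the electronic energy at B3LYP-D3(BJ)/def2-SVP in the gas phase lies 19.1 kcal/mol above the complex of the two partners; N2-C1 measures 2.48 Å (bond order 0.07), N6-C8 measures 2.52 Å (0.08).

Where does the transition state lie? The transition state comes at 30% of the stretch of the path in which the bonds change.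

How high does it stand? The climb comes out as a barrier that comes to 23.6 kcal/mol above the complex of the two partners, in electronic energy at B3LYP-D3(BJ)/def2-SVP in the gas phase. Beside it stands a barrier that comes to 26.4 kcal/mol above the complex of the two partners, in electronic energy at ωB97M-V/def2-TZVP//B3LYP-D3(BJ)/def2-SVP in the gas phase.

How far have the two forming bonds come at that transition state? At the transition state the two forming bonds stand, on average, at 22% of their change in bond order; under 40% counts as early and over 60% as late, so it is early; the per cent of the stretch measures something else, the place on the way. The path runs in one stage.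

The atoms to read once again are N2 with C1 and N6 with C8. 97% of the way along the stretch of the path in which the bonds change, the electronic energy at B3LYP-D3(BJ)/def2-SVP in the gas phase lies 31.4 kcal/mol below the complex of the two partners; N2-C1 measures 1.51 Å (bond order 1.08), N6-C8 measures 1.40 Å (1.21).

The path goes on beyond the point at 97% of that stretch: the energy there is still 26.2 kcal/mol above the minimum at the product end of the path. For the step as drawn, the calculation gives a reaction energy of -57.6 kcal/mol between the minima at the two ends of the path, in electronic energy at B3LYP-D3(BJ)/def2-SVP in the gas phase.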